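I start with what the forecaster could see. It had the two structures, the list of bonds that change, the method and the medium. It had no energy, no length, no bond order. So I put myself in the same seat and read the drawing.

The reactant is `C=C(O)/[C:1](O)=[CH:9]\[NH2:3]`. C9 carries H9 and the amino nitrogen N3. C1 carries a hydroxyl group and the outer vinyl alcohol unit. C1 and C9 are drawn with a double bond between them. The product is `C=C(O)[CH:1](O)[C-:9]=[NH2+:3]`. Now the former H9 sits on C1. C9 is drawn with a negative formal charge, N3 with a positive one, and a double bond joins them.

What must happen, then? C9-H9 breaks. C1-H9 forms. C1-C9 drops to a single bond. N3-C9 rises to a double bond. The hydrogen moves from one carbon to its neighbour, so C1, C9 and H9 make a ring of three atoms at the saddle point. I commit to that and move on.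

Now the forecast. The forecaster pictured H9 bridging the two carbons on its way across. It reasoned that a double bond would be traded for a divalent carbon and that this should be costly. It thought the amino group on C9 would steady the product side and soften the cost. It also held that the conjugation of the reactant would have to be given up, which should add to the climb. On that chain of thought it expected a barrier of the kind it associated with forbidden hydrogen migrations on alkenes.

Then the geometry. The forecaster reasoned that a climb of this sort should put the saddle point close to the product. It therefore expected H9 to stand nearer to C1 than to C9. The forming bond should then be only somewhat stretched, and the breaking bond was expected to be the longer of the two. It called the transition state late.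

That is the forecast. Now the calculation. I begin with the geometry. C9-H9 is where H9 starts out, and the calculation gives C9-H9 measuring 1.10 Å at the reactant end of the path. Where does H9 end? The calculation gives C1-H9 measuring 1.11 Å at the product end of the path. Between these two ends, the path runs in one stage. At the saddle point the calculation finds 1.37 Å for C1-H9 and 1.31 Å for C9-H9 at the transition state. So the guess that H9 would stand nearer to C1, with the breaking bond the longer of the two, does not hold.

How far have the bonds changed there? A convention comes in here: by bond order is meant the Wiberg bond order in the IAO basis, by charge the IAO charge, at B3LYP-D3(BJ)/def2-SVP. With that settled, the calculation gives C1-H9 with a bond order of 0.41 at the transition state and C9-H9 with a bond order of 0.47. The carbon skeleton is next, and the calculation gives C1-C9 with a bond order of 1.35 and N3-C9 with a bond order of 1.29. As a measure over the two bonds to hydrogen, on average the two forming and breaking bonds stand at 48% of their change in bond order. The calculation also gives a synchronicity of 0.94 at the transition state.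

Now I need the height. The convention for it: energies are given in electronic energy at ωB97M-V/def2-TZVP//B3LYP-D3(BJ)/def2-SVP in the gas phase, unless something else is named, and a barrier is counted from the minimum at the reactant end of the path. The calculation gives a barrier of 57.6 kcal/mol in electronic energy above the minimum at the reactant end of the path at ωB97M-V/def2-TZVP//B3LYP-D3(BJ)/def2-SVP in the gas phase. For the two ends it gives a reaction energy of 26.1 kcal/mol in electronic energy between the minima at the two ends of the path at ωB97M-V/def2-TZVP//B3LYP-D3(BJ)/def2-SVP in the gas phase.

I go through the guesses one at a time. On the height: the blind forecast of 70.0 kcal/mol for the barrier in electronic energy above the minimum at the reactant end of the path at ωB97M-V/def2-TZVP//B3LYP-D3(BJ)/def2-SVP in the gas phase came out 12.4 kcal/mol too high. On the forming bond: the blind forecast of 1.32 Å for C1-H9 at the transition state came out 0.05 Å too short, which counts as a hit. On the breaking bond: the forecast of 1.38 Å for C9-H9 came out 0.07 Å too long, which counts as a hit. On the place of the saddle point along the path: the blind forecast that the transition state would be late does not hold: the saddle point is central.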